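In `C[O:3][CH:9](N)[CH:6](C)[NH:7]O>>C[O:3][CH:6](C)[CH:9](N)[NH:7]O`, the bonds to be made are C9-N7 and C6-O3, and the bonds to be broken are C9-O3 and C6-N7. A carbon-nitrogen bond forms, a carbon-oxygen bond forms, a carbon-nitrogen bond breaks and a carbon-oxygen bond breaks: this step and the other members of its class, steps that start from one molecule, taken from two public data sets and computed anew, share this pattern of bonds. For the class it counts which bonds change and which of them share an atom, nothing else in the molecule; no member has more than 9 non-hydrogen atoms. The reactant is an open chain of eight non-hydrogen atoms; it carries no formal charge, and every bond in its drawing is a single bond. Its two central carbons, C9 and C6, are bonded to each other, and each bears one hydrogen. C9 carries an amino group and the oxygen O3 of a methoxy group, so O3 has C9 and a methyl carbon as its two neighbours. C6 carries a methyl group and the nitrogen N7. N7 has three neighbours: C6, one hydrogen and the oxygen of a hydroxyl group. Each of the four reacting atoms has one changing bond that breaks and one that forms, and the step exchanges O3 and N7 between the two central carbons. At the saddle point, C9, O3, C6 and N7 make up a ring of four atoms. The product is an open-chain constitutional isomer of the reactant: C9 now bears two nitrogens, the amino nitrogen and N7, and C6 now bears O3 beside its methyl group. The two barriers are taken from the minimum at the reactant end of the path; one level serves throughout, B3LYP-D3(BJ)/def2-SVP, for geometries and harmonic frequencies too; free energies are for an ideal gas at 1 atm, 298.15 K; in this class one molecule passes through the saddle point. Three terms lead from the electronic barrier to the free energy of activation: zero-point energy, thermal enthalpy, and minus the temperature times the entropy, each as a change. This step's barrier goes from 83.8 kcal/mol in electronic energy to 77.6 kcal/mol in free energy: by -6.2 kcal/mol. Four in five of 104 counted steps of the class show a correction from -5.5 kcal/mol to -2.4 kcal/mol, median -4.1 kcal/mol; this step's correction lies under that range. For a further step of the class: its electronic barrier less 4.1 kcal/mol, margin 1.7 kcal/mol: enough in at least four of five counted steps. The rule's answer for this step is 79.7 kcal/mol, the calculated barrier 77.6 kcal/mol; they part by 2.1 kcal/mol: outside the margin.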